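Which of the two possible orientations of the nitrile oxide `C=CC#[N+][O-]` on the alkyne `C#CC(C)(C)C` has the lower barrier, and in what do the two transition states differ?

The labelled dipole is `C=C[C:9]#[N+:4][O-:2]`: a vinyl group sits on C9, C9 is bonded to N4, and N4 is bonded to the terminal oxygen O2, which carries no other group. The drawing puts a formal positive charge on N4 and a formal negative charge on O2. The labelled alkyne is `CC(C)(C)[C:5]#[CH:6]`: a tert-butyl group sits on C5, and C6 at the other end of the triple bond carries one hydrogen. The two ends of the dipole, C9 and O2, each need a partner among C5 and C6, so exactly two pairings exist.

In one pairing, the substituted carbon at oxygen path, the reaction is `C=C[C:9]#[N+:4][O-:2].CC(C)(C)[C:5]#[CH:6]>>C=C[c:9]1[n:4][o:2][c:5](C(C)(C)C)[cH:6]1`: C9-C6 forms and O2-C5 forms. Its product is `C=Cc1cc(C(C)(C)C)on1`, with the tert-butyl group on the ring carbon bonded to oxygen. In the other pairing, the substituted carbon at carbon path, the reaction is `C=C[C:9]#[N+:4][O-:2].CC(C)(C)[C:5]#[CH:6]>>C=C[c:9]1[n:4][o:2][cH:6][c:5]1C(C)(C)C`: C9-C5 forms and O2-C6 forms. Its product is `C=C[c:9]1[n:4][o:2][cH:6][c:5]1C(C)(C)C`, with the tert-butyl group on the ring carbon bonded to C9. Two bonds form on each path, one between two carbons and one between carbon and oxygen, and each pairing closes a five-membered ring out of C9, N4, O2, C5 and C6. The drawn paths differ in where the tert-butyl group ends up.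

The forecaster reasoned that C9 would offer less room than O2 because the vinyl group stands on it. It reasoned that bringing C5 up to C9 would push the tert-butyl group against the vinyl group, while bringing C5 to O2 would leave that group in open space. It reasoned that the unsubstituted C6 would reach C9 at no cost. The forecaster judged that this difference would outweigh any electronic preference between the partners. The forecaster expected that the substituted carbon at oxygen path would have the lower barrier, and it guessed a size for the gap between the two paths.

Here the level is ωB97M-V/def2-TZVP//B3LYP-D3(BJ)/def2-SVP in the gas phase, energies are told in electronic energy and a barrier is measured from the separated molecules, save where something else is named. On the ranking of the two barriers, the blind forecast that the substituted carbon at oxygen path would have the lower barrier holds: the barrier in electronic energy above the separated molecules at ωB97M-V/def2-TZVP//B3LYP-D3(BJ)/def2-SVP in the gas phase on the substituted carbon at oxygen path, 14.0 kcal/mol, is lower than that on the substituted carbon at carbon path, 19.5 kcal/mol. The blind forecast of 3.5 kcal/mol for the gap by which the substituted carbon at oxygen path would lie below the other, both barriers taken in electronic energy above the separated molecules at ωB97M-V/def2-TZVP//B3LYP-D3(BJ)/def2-SVP in the gas phase, came out 2.0 kcal/mol too small, which counts as a hit.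

In the calculation, the substituted carbon at oxygen path is favoured over the substituted carbon at carbon path, of the paths computed, and the barrier in electronic energy above the separated molecules at ωB97M-V/def2-TZVP//B3LYP-D3(BJ)/def2-SVP in the gas phase of the substituted carbon at oxygen path lies 5.5 kcal/mol below that of the substituted carbon at carbon path. The geometry optimisation supplies a second pair of barriers for the same two saddle points: the barrier in electronic energy above the separated molecules at B3LYP-D3(BJ)/def2-SVP in the gas phase on the substituted carbon at oxygen path, 9.0 kcal/mol, is lower than that on the substituted carbon at carbon path, 15.1 kcal/mol. Turning from the barriers to the two ring products, the reaction energy in electronic energy between the separate, relaxed molecules of the two sides at ωB97M-V/def2-TZVP//B3LYP-D3(BJ)/def2-SVP in the gas phase on the substituted carbon at carbon path, -80.3 kcal/mol, is higher than that on the substituted carbon at oxygen path, -86.5 kcal/mol.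

What do the two transition states look like? By bond order is meant the Wiberg bond order in the IAO basis, by charge the IAO charge, at B3LYP-D3(BJ)/def2-SVP. The reacting atoms form a ring of five atoms at each saddle point, and the transition state is early in both paths. For the progress of the forming bonds, the mean share of their change in bond order that the two forming bonds have made at the transition state of the substituted carbon at carbon path, 21%, and that at the transition state of the substituted carbon at oxygen path, 18%, are about the same. A further question is how evenly the two forming bonds of a path have moved: the synchronicity at the transition state of the substituted carbon at oxygen path, 0.77, is smaller than that at the transition state of the substituted carbon at carbon path, 0.95. For the bonds of the substituted carbon at carbon path, at the transition state of the substituted carbon at carbon path, C9-C5 and O2-C6 are about equally far along.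

There remain the charges. The three carbons of the new bonds carry 0.04 e on C9 at the transition state of the substituted carbon at oxygen path, -0.26 e on C6 and 0.01 e on C5. On the other path the same three carbons carry 0.02 e on C9 at the transition state of the substituted carbon at carbon path, -0.19 e on C6 and -0.07 e on C5. At the oxygen end of the dipole, the charge on O2 at the transition state of the substituted carbon at carbon path, -0.28 e, is more positive than that at the transition state of the substituted carbon at oxygen path, -0.33 e. Does the charge on O2 at the transition state go along with the barrier in this pair? In this pair the lower barrier in electronic energy above the separated molecules at ωB97M-V/def2-TZVP//B3LYP-D3(BJ)/def2-SVP in the gas phase goes with the more negative charge on O2 at the transition state.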